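In the reaction `c1(Cn2c3ncnc(c3nc2)N)cc(OCC2CCCCC2)c(O)c([c:1]1)OC[CH:2]=[CH2:8]>>n1c(N)c2ncn(c2nc1)Cc1cc(c(O)c2[c:1]1[CH2:8][CH:2]CO2)OCC1CCCCC1`, C1 is a benzene ring carbon that carries the unpaired electron and no hydrogen. One ring neighbour of C1 bears the methylene linker to a ring nitrogen of the adenine unit. The other ring neighbour bears the oxygen of the allyl ether. That oxygen is joined to a methylene group, and this methylene carries C2, which is double-bonded to the terminal carbon C8. The hydroxyl group sits on the next ring carbon beyond the ether, and the cyclohexylmethoxy group on the one after it. What happens here is a closure of a six-membered ring by an aryl radical at an allyl group. The new bond C8-C1 forms, and C8-C2 turns into a single bond. The new ring in the product counts six atoms. In the product the unpaired electron stands on C2. How far apart are C8 and C1 at the saddle point, and how much has C8-C2 stretched there? The saddle point has a C8-C1 length of 2.34 Å in the transition state and a C8-C2 distance of 1.34 Å in the transition state, against a C8-C2 distance of 1.32 Å at the reactant end of the path. Next to these stand a C8-C1 distance of 1.51 Å at the product end and a C8-C2 distance of 1.48 Å at the path's end. What remains is the energy: what is the barrier, and where does the step finish? For the energies, the zero is the minimum on the reactant side, with gas-phase free energy (Grimme's treatment of low modes, 1 atm and 298 K). Structures and energies were computed with OrbMol v2, which is a neural network potential. The computation shows a barrier that comes to 7.0 kcal/mol. For the step as a whole it finds a reaction energy of -38.1 kcal/mol from one end of the path to the other. The path started from one starting conformer. The potential stands in for ωB97M-V with def2-TZVPD.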